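Look at the reaction as drawn and read the groups on the reacting atoms: `C[n:1]1[n:8][c:9](-c2c(F)c(F)c(F)c(F)c2F)[o:6][c:4]1=O>>C[N-:1][N+:8]#[C:9]c1c(F)c(F)c(F)c(F)c1F.O=[C:4]=[O:6]`. The step drawn here, read from left to right, is a loss of carbon dioxide from a 1,3,4-oxadiazol-2(3H)-one to a nitrile imine.

What do you have on the left? One molecule, with a ring of five atoms: N1, N8, C9, O6 and C4 in that sequence, and C4 is bonded to N1, which closes the ring. What sits on these atoms? N1 carries a methyl group. N8, its neighbour, carries nothing outside the ring. C9 carries a pentafluorophenyl group, a benzene ring with a fluorine on each of its five free positions. C4 carries a carbonyl oxygen outside the ring, an atom with no label. O6 stands between the two ring carbons and is bonded to both of them. The ring's one double bond as drawn is C9-N8, and you see no formal charges anywhere on this side.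

Which bonds have to change? Two bonds break, C9-O6 and N1-C4, so the ring opens in two places and falls into two fragments. One fragment holds N1, N8 and C9 with their groups. The other holds C4, O6 and the carbonyl oxygen. Does any new bond join two atoms that were apart? None does.

And what is new on the right? In `O=[C:4]=[O:6]`, C4-O6 rises to a double bond, and C4 now bears two double bonds to oxygen. In `C[N-:1][N+:8]#[C:9]c1c(F)c(F)c(F)c(F)c1F`, C9-N8 is drawn as a triple bond, N8 bears a formal plus charge, and N1 bears a formal minus charge.

Both barriers count from the reactant at its lowest located minimum, at B3LYP-D3(BJ)/def2-SVP in the gas phase, with geometries and harmonic frequencies of that level; in this class one molecule passes through the saddle point. Zero-point energy is what a molecule's vibrations keep at absolute zero; a barrier takes in its change from starting point to saddle point. This reaction's barrier: 52.8 kcal/mol in electronic energy, 50.0 kcal/mol with zero-point energy; the correction is -2.8 kcal/mol. 83 reactions of the class are counted: their median correction is -3.3 kcal/mol, and four of five run from -3.6 kcal/mol to -3.0 kcal/mol. Among these reactions a correction of -3.3 kcal/mol brought the electronic barrier to the one with zero-point energy, within a margin of 0.3 kcal/mol, in at least four cases in five. Here: 52.8 kcal/mol less 3.3 kcal/mol leaves 49.5 kcal/mol, against 50.0 kcal/mol computed: 0.5 kcal/mol apart, outside the margin.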